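I begin with what the forecaster had: the structures, the bonds that change, the level and the medium. It had no number of the calculation.

The step as drawn: `n12cc(c(C(C)C)c1c(Nc1cc(C(NC3CC3)=O)c(cc1F)F)ncn2)-c1oc(nn1)C[N:4](C)CCC[CH2:9][Br:8]>>[CH2:9]1CCC[N+:4]1(C)Cc1nnc(-c2cn3c(c(ncn3)Nc3c(F)cc(F)c(c3)C(=O)NC3CC3)c2C(C)C)o1.[Br-:8]`

Read left to right, the step is a cyclisation in which an amine displaces bromide from its own chain.

I read the drawing. N4 carries a methyl group, a methylene group linked to a ring, and a four-carbon chain. C9 is the end of that chain and bears Br8. The product holds a five-membered ring. N4 bears a positive formal charge there. N4-C9 forms. C9-Br8 breaks. Br8 leaves as bromide. I will watch those two bonds.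

Now the forecaster's reasoning. The forecaster reasoned that a neutral molecule would turn into a separated cation and anion. It expected a late transition state because much carbon-bromine stretching would be needed before the ion pair gained electrostatic stabilisation. The forecaster thought the tether would bring the nucleophile close at little cost. It expected the ring closure to bend the approach of nitrogen, carbon and bromine somewhat. The forecaster judged a tertiary amine to be fairly nucleophilic. It thought the neighbouring ring would weaken the amine somewhat. It expected the large ring framework to offer partial compensation for the developing charges. Bromide should be a good leaving group. The forecaster concluded with one figure for the barrier. It pictured the carbon-bromine bond stretched well beyond its normal length. It expected the new nitrogen-carbon bond to be fairly advanced and longer than the finished bond. It thought the tether would pull the atoms together and shorten the nitrogen contact slightly.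

I turn to the calculation.

The origin of both geometries and energies is the neural network potential OrbMol v2.

The measure is gas-phase electronic energy, from the starting minimum, where nothing else is named.

I take the height of the step. The calculation puts it at a 27.2 kcal/mol barrier. The blind guess of 24.0 kcal/mol for the barrier proved 3.2 kcal/mol too low. The path began from a single initial conformer.

The whole step comes with a 3.1 kcal/mol reaction energy between the two end minima, where the products lie together as an ion pair.

Now the geometry. The Wiberg bond orders were computed with GFN2-xTB.

The saddle point has an N4-C9 bond order of 0.36 at the saddle point beside a C9-Br8 bond order of 0.52.

I take the breaking bond next. The optimised reactant has C9-Br8 at 1.95 Å at the reactant end of the path. The saddle point shows C9-Br8 measuring 2.54 Å in the transition state. The forecast of 2.60 Å for C9-Br8 turned out 0.06 Å too long.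

Now the new bond. The computed product has N4-C9 of length 1.53 Å at the product end of the path. The saddle point has N4-C9 of length 1.99 Å at the saddle point. The guess of 2.05 Å for N4-C9 came out 0.06 Å too long. The potential stands in for ωB97M-V in def2-TZVPD. The reaction energy is uphill only because nothing solvates the ions in the gas phase: in a polar solvent such a ring closure runs downhill, to the ammonium salt.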